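`C[C:7]([CH3:4])=[C:2](C)[CH-:8][N+:3]#[C:6]c1ccco1>>C[C:7](=[CH2:4])/[C:2](C)=[CH:8]\[N:3]=[CH:6]\c1ccco1`

`C[C:7]([CH3:4])=[C:2](C)[CH-:8][N+:3]#[C:6]C#N>>C[C:7](=[CH2:4])/[C:2](C)=[CH:8]\[N:3]=[CH:6]\C#N`

Read from left to right, both reactions drawn here are of one class: each is a [1,6] shift of hydrogen from a methyl group, cis to the dipole on the far carbon of the vinyl group, to the nitrile carbon of a C-vinyl nitrile ylide, giving a 2-azatriene.

One group separates the two structures: the 2-furyl member has a furan ring on C6, joined through the ring carbon next to the oxygen, and the cyano member has a cyano group there. Everything else is drawn alike. In each reactant, C6 is triply bonded to N3, which carries the formal positive charge. N3 is joined to C8, a carbon with one hydrogen and the formal negative charge. C8 is bonded to C2, which bears a methyl group and is double-bonded to C7. C7 bears two methyl groups, and one of them is the C4 methyl, which holds H4. In both reactions H4-C6 forms and H4-C4 breaks. C4-C7 rises to a double bond, C2-C8 rises to a double bond, and C7-C2 drops to a single bond. The varied group is attached directly to C6, a reacting atom that gains a bond in this step. Each product is a neutral open chain with double bonds at C4-C7, at C2-C8 and between N3 and C6. C6 carries the former H4 and the varied group.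

The two barriers have the same kind of zero: the reactant at its lowest located minimum; the kind of energy and the medium stay the same throughout: electronic energy, in the gas phase; the energies at both levels rest on the geometries optimised at B3LYP-D3(BJ)/def2-SVP; two barriers that lie 1.0 kcal/mol or less apart count as too close to call.

The 2-furyl member's barrier stands at 12.5 kcal/mol and the cyano member's at 13.9 kcal/mol at B3LYP-D3(BJ)/def2-SVP: the 2-furyl member has the lower barrier, by 1.4 kcal/mol.

At ωB97M-V/def2-TZVP the calculation gives 15.7 kcal/mol for the 2-furyl member and 16.6 kcal/mol for the cyano member; at 0.9 kcal/mol apart the two are too close to call.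

Set against B3LYP-D3(BJ)/def2-SVP, ωB97M-V/def2-TZVP moves the 2-furyl member's barrier by +3.2 kcal/mol and the cyano member's by +2.7 kcal/mol; taken as the cyano member's barrier less the 2-furyl member's, the gap is +1.4 kcal/mol at B3LYP-D3(BJ)/def2-SVP and +0.9 kcal/mol at ωB97M-V/def2-TZVP, a move of 0.5 kcal/mol.

Among 123 counted pairs that 113 reactions of the class form, the median size of a barrier's move is 2.9 kcal/mol, that of a gap's move 0.4 kcal/mol; 0.7 kcal/mol or less is the move of eight gaps in ten; 40 of the pairs have a gap that is called at B3LYP-D3(BJ)/def2-SVP: at ωB97M-V/def2-TZVP the order is kept in 31 of these, turned round in none and too close to call in 9; the class's count takes in this pair too.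

Should a further pair of this class come up, the gap at ωB97M-V/def2-TZVP is estimated as the gap at B3LYP-D3(BJ)/def2-SVP, plus or minus 0.7 kcal/mol in eight cases of ten; a barrier by itself moves by 2.9 kcal/mol in the median, at least twice as far as a gap (0.4 kcal/mol); the 0.7 kcal/mol comes from the spread of the gaps' moves and says nothing of the error of either level.

For this pair the gap's move is 0.5 kcal/mol: within the 0.7 kcal/mol that covers eight cases of ten; the 2-furyl member has the lower barrier at B3LYP-D3(BJ)/def2-SVP; at ωB97M-V/def2-TZVP the two are too close to call.

How often such an estimate holds was counted on some computed cases of the class; for further cases it may hold less often.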